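Which bonds have to be made and broken in `F[C:9]([CH:5]=[CH2:4])=[CH2:2].C/[N:1]=[CH:8]/C1OCCO1>>C[N:1]1[CH2:4][CH:5]=[C:9](F)[CH2:2][C@@H:8]1C1OCCO1`? C2-C8 forms and C4-N1 forms, and these are the two new bonds. C8-N1 drops to a single bond, C2-C9 and C5-C4 each drop to a single bond, and C9-C5 rises to a double bond.

As drawn, from left to right, this step is a hetero-Diels-Alder reaction of a diene with a heterodienophile.

What does the step build? The new ring of `C[N:1]1[CH2:4][CH:5]=[C:9](F)[CH2:2][C@@H:8]1C1OCCO1` has six atoms: N1, C4, C5, C9, C2 and C8. The fluorine stays on C9, the methyl group on N1, and the five-membered ring with its two oxygen atoms on C8.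

Where does the saddle point come from? The saddle point and the minima on both sides were optimised at B3LYP-D3(BJ)/def2-SVP, and every other level here is a single point on those structures. At the saddle point the reacting atoms form a ring of six atoms, and the transition state is endo.

How high is the barrier, and how far does that number differ from level to level? The setting, unless another is named: electronic energy, B3LYP-D3(BJ)/def2-SVP, the gas phase, with a barrier measured from the separated molecules. The calculation gives a barrier of 17.2 kcal/mol in electronic energy above the separated molecules at B3LYP-D3(BJ)/def2-SVP in the gas phase.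

What does the same saddle point cost once the dispersion term is left out? Here the step has a barrier of 29.5 kcal/mol in electronic energy above the separated molecules at B3LYP/def2-SVP//B3LYP-D3(BJ)/def2-SVP in the gas phase.

The next level keeps the dispersion term and changes the basis set. Its single points yield a barrier of 23.3 kcal/mol in electronic energy above the separated molecules at B3LYP-D3(BJ)/def2-TZVP//B3LYP-D3(BJ)/def2-SVP in the gas phase.

Two further levels use other functionals on that same basis set. The first of them brings a barrier of 25.0 kcal/mol in electronic energy above the separated molecules at ωB97M-V/def2-TZVP//B3LYP-D3(BJ)/def2-SVP in the gas phase. The second brings a barrier of 26.3 kcal/mol in electronic energy above the separated molecules at ωB97X-D/def2-TZVP//B3LYP-D3(BJ)/def2-SVP in the gas phase.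

How do the two ends of the step lie at these levels? The calculation puts the step at a reaction energy that comes to -37.1 kcal/mol in electronic energy between the separate, relaxed molecules of the two sides at B3LYP-D3(BJ)/def2-SVP in the gas phase. Beside it stands a reaction energy that comes to -27.5 kcal/mol in electronic energy between the separate, relaxed molecules of the two sides at B3LYP/def2-SVP//B3LYP-D3(BJ)/def2-SVP in the gas phase. Then comes a reaction energy that comes to -27.1 kcal/mol in electronic energy between the separate, relaxed molecules of the two sides at B3LYP-D3(BJ)/def2-TZVP//B3LYP-D3(BJ)/def2-SVP in the gas phase. The remaining two levels have a reaction energy that comes to -35.8 kcal/mol in electronic energy between the separate, relaxed molecules of the two sides at ωB97M-V/def2-TZVP//B3LYP-D3(BJ)/def2-SVP in the gas phase and a reaction energy that comes to -35.3 kcal/mol in electronic energy between the separate, relaxed molecules of the two sides at ωB97X-D/def2-TZVP//B3LYP-D3(BJ)/def2-SVP in the gas phase.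

How large is each shift in the barrier against the geometry's own level? For the dispersion term alone, at B3LYP-D3(BJ)/def2-SVP, in electronic energy, the D3(BJ) dispersion term lowers the barrier, counted from the separated molecules, by 12.3 kcal/mol. Turning to the basis set, set against B3LYP-D3(BJ)/def2-SVP, B3LYP-D3(BJ)/def2-TZVP//B3LYP-D3(BJ)/def2-SVP raises the barrier, counted from the separated molecules, by 6.1 kcal/mol; both barriers are in electronic energy in the gas phase. Of the remaining two levels, set against B3LYP-D3(BJ)/def2-SVP, ωB97M-V/def2-TZVP//B3LYP-D3(BJ)/def2-SVP raises the barrier, counted from the separated molecules, by 7.8 kcal/mol; both barriers are in electronic energy in the gas phase. Last, set against B3LYP-D3(BJ)/def2-SVP, ωB97X-D/def2-TZVP//B3LYP-D3(BJ)/def2-SVP raises the barrier, counted from the separated molecules, by 9.1 kcal/mol; both barriers are in electronic energy in the gas phase.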